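`O=C1CC[N+:3](=[CH2:8])[N-:1]1.CCC[CH:5]=[CH2:7]>>CCC[C@H:5]1[CH2:8][N:3]2CCC(=O)[N:1]2[CH2:7]1`

`O=C1CC[N+:3](=[CH2:8])[N-:1]1.CC(C)O[CH:5]=[CH2:7]>>CC(C)O[C@@H:5]1[CH2:8][N:3]2CCC(=O)[N:1]2[CH2:7]1`

As drawn, from left to right, either reaction is a 1,3-dipolar cycloaddition of an azomethine imine to an alkene.

The propyl member and the isopropoxy member share one dipole, and every atom of it stays the same from one reaction to the other. It is a five-membered ring of three carbons and two adjacent nitrogens, N1 and N3. N3 carries the formal positive charge and a double bond to the exocyclic methylene carbon C8; N1 carries the formal negative charge and is bonded to the ring's carbonyl carbon. The partner in each member is a monosubstituted alkene, with C7 as its terminal methylene carbon and C5 as its substituted carbon. In both reactions two bonds form in the same step: C8-C5 joins the methylene carbon of the dipole to the substituted alkene carbon, and N1-C7 joins the anionic nitrogen to the terminal alkene carbon. C8-N3 drops to a single bond, and so does C5-C7. The one group that is changed stands on C5, an atom that gains a bond: a propyl group in the propyl member, and an isopropoxy group, attached through its oxygen, in the isopropoxy member. Each product is neutral and bicyclic: a new five-membered ring of N3, C8, C5, C7 and N1 is fused to the original ring through the bond between N1 and N3.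

At 1.0 kcal/mol or less a gap counts as too close to call; both members' barriers are counted from the separated molecules; every barrier below is an electronic energy at B3LYP-D3(BJ)/def2-SVP; both media use one set of geometries, optimised in the gas phase. Each member's transition state is the endo one; the exo paths are not compared here.

In the gas phase the barrier is 7.2 kcal/mol for the propyl member and 9.5 kcal/mol for the isopropoxy member: the propyl member has the lower barrier, by 2.3 kcal/mol.

In a conductor-like polarizable continuum model of toluene one finds a barrier of 9.4 kcal/mol for the propyl member and of 12.4 kcal/mol for the isopropoxy member: the two lie 3.0 kcal/mol apart, and the propyl member has the lower barrier.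

The propyl member's barrier moves by +2.2 kcal/mol from the gas phase to the conductor-like model of toluene, the isopropoxy member's by +2.9 kcal/mol: the gap (the isopropoxy member's barrier less the propyl member's) goes from +2.3 kcal/mol to +3.0 kcal/mol and so moves by 0.7 kcal/mol.

With 94 pairs of 113 reactions of this class counted, a gap moves by 0.4 kcal/mol in the median where a barrier moves by 2.1 kcal/mol (sizes alone), and by 0.7 kcal/mol or less in eight pairs of ten; taken over the 63 pairs whose gap is called in the gas phase: the same order in the conductor-like model of toluene in 63, the other order in none, too close to call in none; this pair is among those counted.

When a further pair of the class is taken up, the gap in the gas phase stands for the gap in the conductor-like model of toluene, give or take 0.7 kcal/mol in eight cases of ten; a barrier by itself moves by 2.1 kcal/mol in the median, at least twice as far as a gap (0.4 kcal/mol); these numbers are on the change of medium alone, not on how true the continuum model is.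

This pair's own move of the gap, 0.7 kcal/mol, lies within the 0.7 kcal/mol that covers eight cases of ten; the order of the two holds, with the propyl member the lower in the gas phase as in the conductor-like model of toluene.

How often such an estimate holds was counted on some computed cases of the class; for further cases it may hold less often.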